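Bonds first. In `Cc1cc(Cc2ccccc2)c[c:4]([N:3]=[N+:1]=[N-:6])[n:5]1>>Cc1cc(Cc2ccccc2)c[c:4]2[n:3][n:1][n:6][n:5]12` I count one bond to make, N5-N6, and none to break as drawn. Now I read the atoms. The six-membered ring of the reactant holds one nitrogen, N5. Its neighbour C4 carries a chain of three nitrogens. N3 sits on C4, N1 stands in the middle of the chain, and N6 is the terminal atom. N1 bears the formal plus charge and N6 the formal minus charge. A methyl group stands on the other ring carbon next to N5. A benzyl group stands on the ring carbon opposite N5. Neither group carries a label, and neither is part of the new bond. The new bond joins two nitrogens, one from the ring and one from the end of the chain. I go round the new ring by its atoms: C4, N3, N1, N6, N5 and back to C4. The product has a five-membered ring fused to the six-membered ring, and its drawing carries no formal charges.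

The step drawn here, read from left to right, is an azide-tetrazole ring closure.

I fix my terms now. Unless something else is named, barriers are counted from the minimum at the reactant end of the path and given in electronic energy, in the gas phase, at B3LYP-D3(BJ)/def2-SVP. Bond orders are Wiberg bond orders in the IAO basis. I look at N5-N6. In the calculation, 2% of the way along the stretch of the path in which the bonds change, the electronic energy at B3LYP-D3(BJ)/def2-SVP in the gas phase lies 13.4 kcal/mol above the minimum at the reactant end of the path; N5-N6 measures 2.46 Å (bond order 0.09).

I go on to the top of the path. Where does the transition state lie? The transition state lies at 46% of the stretch of the path in which the bonds change. I commit to that place and ask the next thing. How far has the bond change come at the transition state? Judged by how far the bond change has come at the transition state, 35% (under 40% early, over 60% late), the transition state is early; the per cent of the stretch says where it lies on the way, which is another measure. I want a height for the step. How high is the barrier? The calculation finds a barrier that comes to 19.3 kcal/mol in electronic energy above the minimum at the reactant end of the path at B3LYP-D3(BJ)/def2-SVP in the gas phase. Beside it stands a barrier that comes to 19.1 kcal/mol in electronic energy above the minimum at the reactant end of the path at ωB97M-V/def2-TZVP//B3LYP-D3(BJ)/def2-SVP in the gas phase.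

Now I want a mark for the new bond itself. Where on the stretch does N5-N6 reach the middle of its change? N5-N6 has made half of its change by 60% of the stretch of the path in which the bonds change. I take the stretch as a whole. Along the path the bonds change in one stage.

I go back to N5-N6 once more. Next, 77% of the way along the stretch of the path in which the bonds change, the electronic energy at B3LYP-D3(BJ)/def2-SVP in the gas phase lies 13.6 kcal/mol above the minimum at the reactant end of the path; N5-N6 measures 1.67 Å (bond order 0.83). From the point at 77% of that stretch the energy has 14.9 kcal/mol yet to fall to the minimum at the product end of the path. The step comes with a -1.3 kcal/mol reaction energy in electronic energy between the minima at the two ends of the path at B3LYP-D3(BJ)/def2-SVP in the gas phase.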